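Shown `CCC[CH2:8][CH2:7][S@:5](C)=[O:6]>>CCC[CH:8]=[CH2:7].C[S:5][OH:6]`, the forecaster pictured an ordinary propyl group on C8 that would give the coming double bond no help. As drawn, from left to right, this step is a sulfoxide syn elimination.

First, what the drawing itself tells us. The reactant is `CCC[CH2:8][CH2:7][S@:5](C)=[O:6]`. Sulfur S5 carries a methyl group, the oxygen O6 and the methylene carbon C7. C7 is joined to C8, and C8 bears H8 and the propyl group. Two drawn bonds break, H8-C8 and C7-S5, and H8-O6 forms. C8-C7 rises to a double bond in the alkene `[CH2:7]=[CH:8]CCC`, and S5-O6 drops to a single bond. The other product is `CSO`, with the methyl group still on sulfur and H8 now on oxygen. The three carbons of the propyl group pass unchanged into the alkene.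

The forecaster reasoned that the polarised sulfinyl group would let electrons flow easily around the ring. It judged that the short sulfur-oxygen bond and the small angles at sulfur would make that ring cost something. It reasoned that no solvent would be there to help. The forecaster concluded that the barrier should come from weighing that ease against that cost. It pictured C7-S5 stretched but still unbroken at the transition state. It expected H8 to stand between C8 and O6 with H8-O6 still longer than a normal hydroxyl bond. The hydrogen would have moved a good way and C7-S5 would be stretched, yet the two products should still be unfinished. The forecaster concluded that the transition state would sit in the middle of the path.

Now to the energies. Barriers are counted from the minimum at the reactant end of the path; unless something else is named they are given in electronic energy, in the gas phase, at ωB97M-V/def2-TZVP//B3LYP-D3(BJ)/def2-SVP. What does the step cost from one end of the path to the other? The calculation gives a reaction energy in electronic energy between the minima at the two ends of the path at ωB97M-V/def2-TZVP//B3LYP-D3(BJ)/def2-SVP in the gas phase that comes to 11.2 kcal/mol. The transition state has a single imaginary frequency of 1084i cm-1. Reaching it takes a barrier in electronic energy above the minimum at the reactant end of the path at ωB97M-V/def2-TZVP//B3LYP-D3(BJ)/def2-SVP in the gas phase that comes to 35.9 kcal/mol. The blind forecast of 29.0 kcal/mol for the barrier in electronic energy above the minimum at the reactant end of the path at ωB97M-V/def2-TZVP//B3LYP-D3(BJ)/def2-SVP in the gas phase was 6.9 kcal/mol too low.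

How far has sulfur let go of its carbon at the top of the climb? The computed structures show C7-S5 measuring 1.86 Å at the reactant end of the path and C7-S5 measuring 2.43 Å at the transition state. The forecast of 2.30 Å for C7-S5 was 0.13 Å too short, which counts as a hit.

What of the two bonds to the moving hydrogen? The bond it leaves shows H8-C8 measuring 1.10 Å at the reactant end of the path and H8-C8 measuring 1.33 Å at the transition state. The bond it makes ends with H8-O6 measuring 0.98 Å at the product end of the path, and the optimised structure at the top has H8-O6 measuring 1.29 Å at the transition state. The forecast of 1.25 Å for H8-O6 was 0.04 Å too short, which counts as a hit.

By bond order is meant the Wiberg bond order in the IAO basis, by charge the IAO charge, at B3LYP-D3(BJ)/def2-SVP. Which way does the charge move? On sulfur the computed charges run from 1.03 e on S5 at the reactant end of the path to 0.63 e on S5 at the transition state. On oxygen the span is from -0.88 e on O6 at the reactant end of the path to -0.69 e on O6 at the transition state. The moving hydrogen goes from 0.12 e on H8 at the reactant end of the path to 0.23 e on H8 at the transition state.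

How does the motion over the top divide among the bonds? H8-O6 makes up 51% of the stretching of the three forming and breaking bonds in the imaginary mode; H8-C8 makes up 48% of the stretching of the three forming and breaking bonds in the imaginary mode; C7-S5 makes up 0% of the stretching of the three forming and breaking bonds in the imaginary mode.

Now the bonds themselves at the top. The transition state has H8-O6 with a bond order of 0.41 at the transition state, H8-C8 with a bond order of 0.47 and C7-S5 with a bond order of 0.41. The carbon-carbon bond of the alkene stands at C8-C7 with a bond order of 1.38. The three forming and breaking bonds have made 51% of their change in bond order on average, with a synchronicity of 0.99 at the transition state. H8-O6, H8-C8 and C7-S5 are about equally far along at the transition state, and along the path the bonds change in one stage. The blind forecast that the transition state would be central holds: the saddle point is central.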